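`CC[N:7]=[N+:9]=[N-:8].FC(F)(F)OC[C:6]#[CH:2]>>CC[n:7]1[n:9][n:8][c:6](COC(F)(F)F)[cH:2]1` and `CC[N:7]=[N+:9]=[N-:8].COC(=O)CC[C:6]#[CH:2]>>CC[n:7]1[n:9][n:8][c:6](CCC(=O)OC)[cH:2]1`.

One class holds both reactions shown: taken from left to right as drawn, either one is a 1,3-dipolar cycloaddition of an azide to an alkyne.

The azide is the same in both reactions: ethyl azide, its chain N7, N9, N8 attached to the ethyl group through N7, with a formal positive charge on N9 and a formal negative charge on N8. Its partner in each case is a terminal alkyne, with hydrogen on C2 and a methylene group on C6. On the right-hand side of each reaction stands one neutral molecule, with a ring of five atoms in the sequence N7, N9, N8, C6, C2. That ring holds two bonds absent from the left-hand side: N7-C2 forms and N8-C6 forms. None of the bonded atom pairs of the left-hand side is separated on the right-hand side. The triple bond between C2 and C6 is gone, and so is the open azide chain, whose atoms are ring members on the right-hand side. The one group changed is the substituent on the methylene: trifluoromethoxy in the trifluoromethoxy member, (methoxycarbonyl)methyl in the (methoxycarbonyl)methyl member. On each side of either reaction it stands on that methylene, which is the carbon next to C6, and it is therefore one atom removed from the atoms whose bonds change.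

The reaction energies compared are electronic ones, for the gas phase; at neither level is a structure relaxed again: reactants and products stand as optimised at B3LYP-D3(BJ)/def2-SVP; one definition serves both members: right-hand side less left-hand side, taken between the separate, relaxed molecules of the two sides; lower means further towards the negative; at 1.0 kcal/mol or less apart, two reaction energies are too close to call.

At B3LYP/def2-SVP the trifluoromethoxy member shows a reaction energy of -73.5 kcal/mol, the (methoxycarbonyl)methyl member one of -71.0 kcal/mol: a difference of 2.5 kcal/mol, and the trifluoromethoxy member lies lower.

At B3LYP-D3(BJ)/def2-SVP, -78.8 kcal/mol is computed as the reaction energy of the trifluoromethoxy member, -77.2 kcal/mol as that of the (methoxycarbonyl)methyl member; the trifluoromethoxy member's reaction energy is the lower of the two, by 1.6 kcal/mol.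

Run the (methoxycarbonyl)methyl member's reaction forwards and the trifluoromethoxy member's backwards, on paper: the energy of that exchange is the (methoxycarbonyl)methyl member's reaction energy less the trifluoromethoxy member's.

Putting B3LYP-D3(BJ)/def2-SVP in place of B3LYP/def2-SVP shifts the trifluoromethoxy member's reaction energy by -5.3 kcal/mol and the (methoxycarbonyl)methyl member's by -6.2 kcal/mol; the difference reads +2.5 kcal/mol at B3LYP/def2-SVP and +1.6 kcal/mol at B3LYP-D3(BJ)/def2-SVP and so changes by 0.9 kcal/mol.

For 697 counted pairs from 504 reactions of the class, the median shift of a reaction energy is 6.4 kcal/mol in size, the median change of a difference 0.5 kcal/mol; eight in ten differences change by 1.0 kcal/mol or less; ranking is possible at B3LYP/def2-SVP for 446 pairs: at B3LYP-D3(BJ)/def2-SVP the ranking comes out the same in 388, opposite in 4, too close to call in 54; the pairs counted for the class include this pair.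

In the case of one more pair from this class, estimate the difference at B3LYP-D3(BJ)/def2-SVP by the one at B3LYP/def2-SVP; eight times out of ten the two lie within 1.0 kcal/mol; the ranking is kept in 388 of 446 ranked pairs; single reaction energies are shifted at least twice as much, 6.4 kcal/mol against 0.5 kcal/mol in the median; the accuracy of either level is not what these counts test.

This pair: a change of 0.9 kcal/mol in the difference, within the 1.0 kcal/mol that covers eight pairs in ten; the trifluoromethoxy member stays the lower member, at B3LYP/def2-SVP and at B3LYP-D3(BJ)/def2-SVP.

How often such an estimate holds was counted on some computed cases of the class; for further cases it may hold less often.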